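I begin with the drawing: `C1CC(C1)COc1c([c:5](nc2c1cc(Cl)cc2)[O-:3])OCC.[CH3:2][Br:6]>>c12c(cc(cc1)Cl)c(c(OCC)[c:5](n2)[O:3][CH3:2])OCC1CCC1.[Br-:6]`. On the left, O3 carries the formal negative charge. It sits on C5, a ring carbon. C5 has the ring nitrogen on one side and the carbon with the ethoxy group on the other. The neighbour of that carbon bears the cyclobutylmethoxy group. The chlorine stands on the other ring of the fused pair. C2, in the bromomethane, carries three hydrogens and Br6.

The change drawn is a substitution of halide by an aryloxide.

I list the changes. O3-C2 forms. C2-Br6 breaks. C2 is the one atom both bonds share. On the right, C2 is a methyl group on O3, and Br6 stands alone as bromide. C5-O3 is drawn single on both sides; what does its bond order do?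

Now my questions. How long are the two reacting bonds at the saddle point? How far has each changed there? Which partner gives electrons? How large is the barrier?

I take the lengths. The reactant side has a C2-Br6 distance of 1.97 Å at the reactant end of the path. The product side has O3-C2 measuring 1.45 Å at the product end of the path. The saddle point shows O3-C2 at 2.01 Å and C2-Br6 at 2.40 Å in the transition state.

Next, how far has each bond changed? Here, GFN2-xTB yielded charges and Wiberg bond orders. The transition state has O3-C2 with a bond order of 0.33 at the transition state and C2-Br6 with a bond order of 0.57. The bond to the ring carbon, which I flagged, shows C5-O3 with a bond order of 1.39.

Which partner gives electrons? I see that the substrate has given up charge at the saddle point, and the bromomethane has taken up charge at the transition state.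

One question is open: how high does the barrier lie? A neural network potential named OrbMol v2 provided the coordinates and energies. I note that the scale is gas-phase free energy (low modes after Grimme, 1 atm and 298 K), from the complex of both partners, save where noted. The calculation gives a barrier that comes to 15.3 kcal/mol. The path was traced from one initial conformer. The potential imitates ωB97M-V/def2-TZVPD.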